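`C[C:1](C)=[CH2:7].N/[CH:4]=[N:6]\O`

With C7-C4 and C1-N6 to be made and C1-C7 and C4-N6 each dropping to a single bond in `C[C:1](C)=[CH2:7].N/[CH:4]=[N:6]\O>>C[C:1]1(C)[N:6](O)[CH:4](N)[CH2:7]1`, what is the barrier of this step in two kinds of calculation, where does it stand among steps of its kind, and what is to be allowed for on a next step of that kind? A class here gathers steps in which the same bonds change; in this step a carbon-carbon bond forms, a carbon-nitrogen bond forms, a carbon-carbon double bond becomes a single bond and a carbon-nitrogen double bond becomes a single bond; its fellow members are steps that start from two molecules, from a public data set, recomputed here. For the class it counts which bonds change and which of them share an atom, nothing else in the molecules; no member has more than 10 non-hydrogen atoms. Isobutene is an alkene: C1 carries two methyl groups and is double-bonded to C7, a methylene end. Formamidoxime has C4 double-bonded to N6; C4 carries an amino group and one hydrogen, and N6 carries a hydroxyl group. Both molecules are neutral as drawn. Each brings one double bond, and the pairing is crosswise: the methylene carbon C7 bonds to the carbon C4, and the disubstituted carbon C1 bonds to the nitrogen N6. The product holds a new four-membered ring, an azetidine, closed by the two new bonds. In it C1 bears its two methyl groups beside N6 and C7, C7 is a ring methylene, C4 bears the amino group and one hydrogen, and N6 bears the hydroxyl group. On geometries from B3LYP-D3(BJ)/def2-SVP throughout: electronic energies in the gas phase, with barriers from the separated molecules. This step's barrier is 57.2 kcal/mol at B3LYP-D3(BJ)/def2-SVP and 61.8 kcal/mol at ωB97M-V/def2-TZVP: it moves by +4.6 kcal/mol. Among the 85 steps of its class computed alike the median move is +2.7 kcal/mol; between +1.2 kcal/mol and +4.6 kcal/mol lie eight of ten: this step lies at the upper edge of that span. What carries over to a next step computed alike is the barrier at B3LYP-D3(BJ)/def2-SVP plus the class's median, with an allowance of 1.9 kcal/mol, as an estimate of the barrier at ωB97M-V/def2-TZVP: of the steps counted, eight of ten or more bear that out. 4.6 kcal/mol is this step's miss with nothing added, 1.9 kcal/mol its miss with the median added (57.2 kcal/mol gives 59.9 kcal/mol, against 61.8 kcal/mol at ωB97M-V/def2-TZVP); the second is within the allowance. This step is itself among the 85 steps counted.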